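A: Look at the drawn structures. `C1C[C@H]2[C@](CO)([C@@H](CC[C@]2([C@@H](C1=C)CC[C@@H]1C(=O)N(C[C@H]1[OH:9])C)C)O)C.[n+:2]1([C:7](=O)C)cn(cc1)C.[O-:1]C(=O)C(C)C>>[C@@H]1([C@@H](C(=O)N(C1)C)CC[C@H]1[C@]2(C)CC[C@@H](O)[C@@](C)(CO)[C@@H]2CCC1=C)[O:9][C:7](=O)C.O=C(C(C)C)[OH:1].n1(C)cc[n:2]c1`

B: Which atoms matter on the left?

A: O9 bears H9 in the substrate. C7 is the acetyl carbon of the acetyl methylimidazolium, bonded to the ring atom N2. O1 is an oxygen of the isobutyrate. The methylimidazolium ring carries a formal plus charge and the isobutyrate a formal minus charge, and the products are neutral.

B: And on the right?

A: O9-C7 forms and H9-O1 forms, while C7-N2 breaks and O9-H9 breaks. In kind, the step is an acyl transfer from an acyl imidazolium ion to an alcohol, with a carboxylate taking the proton.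

B: Was there a forecast for this step?

A: The forecaster was given the drawings, the bonds that change, the method and what was asked, but no number. The forecaster reasoned that the ring should leave as a neutral molecule. The forecaster expected C7 to be highly electrophilic for that reason.

B: Then what would cost energy?

A: The forecaster pictured the reactants as a tightly bound ion pair. Part of that binding would have to be given up for O9 to reach C7. The carboxylate would have to be repositioned as well. The forecaster concluded that these costs should make up the barrier.

B: And the bonds at the transition state?

A: The forecaster reasoned that a bare alkoxide would be untenable in the gas phase, so the proton would have to move substantially. The forecaster expected O9-H9 to be stretched past a normal hydroxyl length. With so good a leaving group, C7-N2 should be noticeably stretched and unbroken at the highest point.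

B: What came out?

A: The origin of both geometries and energies is the neural network potential OrbMol v2. The potential imitates ωB97M-V with def2-TZVPD. Electronic energies were corrected by a small network taught on related steps at the potential's target DFT level. The zero is the minimum at the start of the path, in gas-phase electronic energy; in that minimum the molecules form one complex.

B: How high is the barrier?

A: The computation yields a 9.4 kcal/mol barrier. The blind guess of 15.0 kcal/mol for the barrier came out 5.6 kcal/mol too high. The barrier is counted from one conformer and arrangement of the partners, and a lower one is not ruled out.

B: And the energy of the whole step?

A: The step comes with an energy change of -19.2 kcal/mol, from start to end of the path, with the products still together as one complex.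

B: Now the geometry. How far apart are O9 and C7?

A: Wiberg bond orders were taken from GFN2-xTB. The computed structures give an O9-C7 length of 1.91 Å at the saddle point and a bond order of 0.38 for O9-C7. Beside them stands an O9-C7 distance of 1.34 Å in the path's last minimum.

B: What about the bond to the leaving ring?

A: The calculation assigns a bond order of 0.82 for C7-N2 in the transition structure. The optimised structures have C7-N2 measuring 1.46 Å at the path's reactant end and a C7-N2 distance of 1.52 Å at the saddle. The guess of 1.70 Å for C7-N2 ended up 0.18 Å too long.

B: And the proton, seen from O1?

A: The computed geometries show H9-O1 at 1.16 Å in the transition state and a bond order of 0.49 for H9-O1. Next to these comes an H9-O1 distance of 0.99 Å at the product end.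

B: Seen from O9?

A: Here the bond carries a bond order of 0.35 for O9-H9 at the saddle point. The distances are an O9-H9 distance of 1.01 Å in the path's first minimum and an O9-H9 distance of 1.27 Å at the transition state. The guess of 1.20 Å for O9-H9 turned out 0.07 Å too short. Electronic energies hold no zero-point energy, and a hydrogen moves in this step. Not drawn is a hydrogen bond at the end, from the former H9 to a carbonyl oxygen (one bond from C7). At the end of this path the imidazole has left the carbon; a shallow tetrahedral adduct on the way is not ruled out at the reference level.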